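`C/[C:2](N)=[CH:6]/C[C:7](=O)[NH2:3]`

Two bonds form in this reaction, C7-C6 and C2-N3, and one bond breaks, C7-N3. Which other reactions change the same bonds, and what can their barriers tell about this one before its own saddle point is located? The question needs the structures to begin with. The reactant is `C/[C:2](N)=[CH:6]/C[C:7](=O)[NH2:3]`, a single open chain. At one end C2 carries a methyl group and an amino group and is drawn with a double bond to C6. A methylene carbon links C6 to C7, and C7 is the carbon of a primary amide, bonded to oxygen and to the nitrogen N3. The product is `C[C:2](N)([C@@H:6]1C[C:7]1=O)[NH2:3]`. Here N3 sits on C2, so C2 holds two amino groups beside its methyl group. C6, the methylene carbon and C7 are joined into a ring of three carbons as drawn, with the oxygen still doubly bonded to C7. C2-C6 drops to a single bond. The amide nitrogen thus travels from C7 to C2 while C6 takes its place on C7. The reacting atoms C2, C6, C7 and N3 form a ring of four atoms at the transition state.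

How high is the climb through such a four-atom ring? A convention comes ahead of the energies: barriers are counted from the minimum at the reactant end of the path; unless something else is named they are given in electronic energy, in the gas phase, at ωB97M-V/def2-TZVP//B3LYP-D3(BJ)/def2-SVP. For this reaction the calculation finds a barrier of 74.6 kcal/mol in electronic energy above the minimum at the reactant end of the path at ωB97M-V/def2-TZVP//B3LYP-D3(BJ)/def2-SVP in the gas phase. The product end of the path lies at a reaction energy of 43.2 kcal/mol in electronic energy between the minima at the two ends of the path at ωB97M-V/def2-TZVP//B3LYP-D3(BJ)/def2-SVP in the gas phase. Where along the path does the saddle point stand? On that point, this is a central transition state.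

Now the class, and what defines it. The members of the class share this much: C7-C6 and C2-N3 form, C7-N3 breaks, and C2-C6 changes its bond order, from one reactant molecule, in the RGD1 data set, computed anew at B3LYP-D3(BJ)/def2-SVP. Nothing else is shared by rule. The numbers of the class are counted over the 32 reactions of this class from the RGD1 data set that we have computed anew, each with a path of our own that joins its two ends. The anchor of the estimate is a median barrier of the class of 79.4 kcal/mol in electronic energy above the minimum at the reactant end of the path. Toward the bottom of the distribution stands a 10th-percentile barrier of the class of 65.1 kcal/mol. What does the card say for the present case when that case is withheld? As it turned out, the class card's estimate of 79.5 kcal/mol for the barrier in electronic energy above the minimum at the reactant end of the path at ωB97M-V/def2-TZVP//B3LYP-D3(BJ)/def2-SVP in the gas phase, made without this reaction, came out 4.9 kcal/mol too high. How reliable is this procedure over the set as a whole? The count gives a mean absolute error of 11.9 kcal/mol for the card's own estimate of the barrier in electronic energy (the median of the other members), each member left out in turn.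

The lengths at the saddle point can be treated in the same manner. For the breaking bond the class shows a 10th-percentile C7-N3 length of 1.54 Å at the transition states of the class, a median C7-N3 length of 1.64 Å and a 90th-percentile C7-N3 length of 2.14 Å. For the bond from nitrogen to C2 it shows a 10th-percentile C2-N3 length of 1.66 Å. The optimised saddle point of this reaction has C7-C6 at 1.69 Å and C2-N3 at 1.90 Å and C7-N3 at 1.55 Å at the transition state. Of the two bonds to nitrogen, C2-N3 at the transition state, 1.90 Å, is longer than C7-N3, 1.55 Å. How did the card do on the three distances? For the carbon-carbon bond, the class card's estimate of 1.62 Å for C7-C6 at the transition state, made without this reaction, came out 0.07 Å too short. For the bond that brings nitrogen to C2, the class card's estimate of 1.89 Å for C2-N3 at the transition state, made without this reaction, came out 0.01 Å too short. For the amide bond, the class card's estimate of 1.66 Å for C7-N3 at the transition state, made without this reaction, came out 0.11 Å too long. A length alone does not tell how far a bond has changed, and for that question the bond orders are of Wiberg's kind, in the IAO basis, at B3LYP-D3(BJ)/def2-SVP. By this measure, at the transition state, C7-N3 is less advanced than C7-C6.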